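`CCOC(=O)[C:9]1=[C:7](C)[CH2:4][N:8]=[N:3][CH2:1]1>>CCOC(=O)[C:9]([C:7](C)=[CH2:4])=[CH2:1].[N:8]#[N:3]`

`COC[C:9]1=[C:7](C)[CH2:4][N:8]=[N:3][CH2:1]1>>COC[C:9]([C:7](C)=[CH2:4])=[CH2:1].[N:8]#[N:3]`

The pair shown is made of two reactions of a single class: from left to right as drawn, a retro-Diels-Alder loss of dinitrogen from a 3,6-dihydropyridazine to a diene each time.

One group separates the two structures: the ethoxycarbonyl member carries an ethoxycarbonyl group on C9, and the methoxymethyl member carries a methoxymethyl group on that same atom. The left-hand side of each member is a single molecule, a six-membered ring of four carbon atoms and two adjacent nitrogen atoms. Around this ring run C9, C7, C4, N8, N3 and C1, with double bonds at C7-C9 and N3-N8. The right-hand side of each member holds two molecules: an open-chain diene and dinitrogen. The changes between the two sides are the same in both members. C4-N8 and C1-N3 are gone, and with them the ring. C4-C7 and C9-C1 rise to double bonds, C7-C9 drops to a single bond, and N3-N8 rises to a triple bond. The changed group stands on C9 on both sides. C9 is itself an atom whose bonds to C7 and C1 change, and it lies next to C1, which has lost its bond to N3. N3 and N8 are further off from the group on the left-hand side, and on the right-hand side they belong to the separate molecule.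

A difference of 1.0 kcal/mol or less is too close to call; above that, the lower reaction energy is the more negative or less positive one; gas phase and electronic energy are common to the four reaction energies; right-hand side less left-hand side, taken between the separate, relaxed molecules of the two sides: that is either member's reaction energy; at neither level is a structure relaxed again: reactants and products stand as optimised at B3LYP-D3(BJ)/def2-SVP.

The ethoxycarbonyl member's reaction energy at B3LYP-D3(BJ)/def2-SVP amounts to -25.8 kcal/mol, the methoxymethyl member's to -29.9 kcal/mol; the methoxymethyl member's reaction energy is the lower of the two, by 4.1 kcal/mol.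

The ethoxycarbonyl member has a reaction energy of -32.1 kcal/mol at B3LYP-D3(BJ)/def2-TZVP, the methoxymethyl member one of -35.7 kcal/mol; the methoxymethyl member's reaction energy is the lower of the two, by 3.6 kcal/mol.

On paper, the methoxymethyl member's reaction forwards and the ethoxycarbonyl member's backwards add up to an exchange, whose energy is the methoxymethyl member's reaction energy less the ethoxycarbonyl member's.

Putting B3LYP-D3(BJ)/def2-TZVP in place of B3LYP-D3(BJ)/def2-SVP shifts the ethoxycarbonyl member's reaction energy by -6.3 kcal/mol and the methoxymethyl member's by -5.8 kcal/mol; with its sign, the difference is -4.1 kcal/mol before and -3.6 kcal/mol after the change, 0.5 kcal/mol apart.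

In this class, where 315 pairs of 253 reactions are counted, a reaction energy shifts by 6.1 kcal/mol in the median, a difference by 0.3 kcal/mol (sizes only); eight in ten differences change by 0.7 kcal/mol at most; for the 240 pairs that can be ranked at B3LYP-D3(BJ)/def2-SVP, the ranking at B3LYP-D3(BJ)/def2-TZVP is the same in 224, reversed in none and too close to call in 16; that count includes this pair.

In the case of one more pair from this class, no correction is applied: the difference at B3LYP-D3(BJ)/def2-SVP is taken over at B3LYP-D3(BJ)/def2-TZVP, and eight times out of ten that misses by 0.7 kcal/mol or less; the ranking is kept in 224 of 240 ranked pairs; one reaction energy alone shifts by 6.1 kcal/mol in the median, at least double the 0.3 kcal/mol of a difference; what is measured is the change of level, not the error of either level.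

In this pair the difference changes by 0.5 kcal/mol, within the rule's 0.7 kcal/mol; and the methoxymethyl member keeps the lower reaction energy from B3LYP-D3(BJ)/def2-SVP to B3LYP-D3(BJ)/def2-TZVP.

How often such an estimate holds was counted on some computed cases of the class; for further cases it may hold less often.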